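Which bonds have to be made and broken here? Look at the reaction as drawn: `F/[CH:7]=[CH:6]/[CH:3]=[CH2:1].Clc1ccccc1[CH:2]=[O:5]>>F[C@@H:7]1[CH:6]=[CH:3][CH2:1][O:5][C@@H:2]1c1ccccc1Cl`. C7-C2 forms, and C1-O5 forms: those are the two new bonds. Every pair of atoms bonded on the left stays bonded on the right. C2-O5 drops to a single bond, C7-C6 drops to a single bond, C3-C1 drops to a single bond, and C6-C3 rises to a double bond. What carries what? C7 bears the fluorine, C2 bears the chlorophenyl ring, and C1 is the methylene end of the diene. Follow the atoms C7, C6, C3, C1, O5 and C2 around, and you have the ring of six atoms in the product.

The step drawn here, read from left to right, is a hetero-Diels-Alder reaction of a diene with a heterodienophile.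

The saddle point and the minima on both sides were optimised at B3LYP-D3(BJ)/def2-SVP, and at the saddle point the reacting atoms form a ring of six atoms, endo in shape. Every other level you meet today is a single point on those same structures. So what do you want to ask? How high is the barrier at the level of the geometry? And how far does the number differ from level to level?

For what comes next, the level is B3LYP-D3(BJ)/def2-SVP in the gas phase, the energies are given in electronic energy and a barrier is counted from the separated molecules, unless something else is named. The saddle point comes out with a barrier of 19.9 kcal/mol in electronic energy above the separated molecules at B3LYP-D3(BJ)/def2-SVP in the gas phase. Hold the functional and change the basis set, and you arrive at a barrier of 24.2 kcal/mol in electronic energy above the separated molecules at B3LYP-D3(BJ)/def2-TZVP//B3LYP-D3(BJ)/def2-SVP in the gas phase. Change the functional, and the calculation has a barrier of 23.8 kcal/mol in electronic energy above the separated molecules at M06-2X/6-311+G(d,p)//B3LYP-D3(BJ)/def2-SVP in the gas phase. That same functional with another basis set brings a barrier of 25.2 kcal/mol in electronic energy above the separated molecules at M06-2X/def2-TZVP//B3LYP-D3(BJ)/def2-SVP in the gas phase. The remaining functional on our list brings a barrier of 26.6 kcal/mol in electronic energy above the separated molecules at ωB97X-D/6-311+G(d,p)//B3LYP-D3(BJ)/def2-SVP in the gas phase.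

Now look at the other end of the path. What does the step as a whole come to? The first entry is a -23.2 kcal/mol reaction energy in electronic energy between the separate, relaxed molecules of the two sides at B3LYP-D3(BJ)/def2-SVP in the gas phase. Beside it stands a -17.2 kcal/mol reaction energy in electronic energy between the separate, relaxed molecules of the two sides at B3LYP-D3(BJ)/def2-TZVP//B3LYP-D3(BJ)/def2-SVP in the gas phase. Then come a -27.2 kcal/mol reaction energy in electronic energy between the separate, relaxed molecules of the two sides at M06-2X/6-311+G(d,p)//B3LYP-D3(BJ)/def2-SVP in the gas phase and a -25.8 kcal/mol reaction energy in electronic energy between the separate, relaxed molecules of the two sides at M06-2X/def2-TZVP//B3LYP-D3(BJ)/def2-SVP in the gas phase. The series closes with a -24.8 kcal/mol reaction energy in electronic energy between the separate, relaxed molecules of the two sides at ωB97X-D/6-311+G(d,p)//B3LYP-D3(BJ)/def2-SVP in the gas phase.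

Now set each barrier against the level of the geometry, in the same order. Begin with the change of basis set: going from B3LYP-D3(BJ)/def2-SVP to B3LYP-D3(BJ)/def2-TZVP//B3LYP-D3(BJ)/def2-SVP, in electronic energy in the gas phase, raises the barrier, counted from the separated molecules, by 4.3 kcal/mol. Turn to the second functional, and going from B3LYP-D3(BJ)/def2-SVP to M06-2X/6-311+G(d,p)//B3LYP-D3(BJ)/def2-SVP, in electronic energy in the gas phase, raises the barrier, counted from the separated molecules, by 3.9 kcal/mol. With its other basis set, going from B3LYP-D3(BJ)/def2-SVP to M06-2X/def2-TZVP//B3LYP-D3(BJ)/def2-SVP, in electronic energy in the gas phase, raises the barrier, counted from the separated molecules, by 5.3 kcal/mol. And for the remaining level, going from B3LYP-D3(BJ)/def2-SVP to ωB97X-D/6-311+G(d,p)//B3LYP-D3(BJ)/def2-SVP, in electronic energy in the gas phase, raises the barrier, counted from the separated molecules, by 6.7 kcal/mol.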